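Which bonds have to be made and broken, and between which atoms, in `[cH:11]1[cH:2][n:8][n:7][cH:6][n:3]1.CN(C)[CH:4]=[CH2:1]>>CN(C)[C@@H:4]1[C@@H:6]2[N:7]=[N:8][C@@H:2]([CH:11]=[N:3]2)[CH2:1]1`?

As drawn, from left to right, this step is a Diels-Alder reaction of an azine with an alkene.

Two bonds form, C2-C1 and C6-C4, and each joins a carbon of the azine to a carbon of the alkene. Seven further bonds, all between atoms already bonded to each other, change their order.

What are the two molecules? The azine `[cH:11]1[cH:2][n:8][n:7][cH:6][n:3]1` is a six-membered ring of three carbons and three nitrogens, running C11, C2, N8, N7, C6, N3 and back to C11. N7 and N8 are neighbours, and N3 stands between C6 and C11. Each ring carbon bears one hydrogen, and the ring carries no substituent. The alkene `[CH2:1]=[CH:4]N(C)C` has its double bond between C1 and C4. C4 bears a dimethylamino group and one hydrogen, and C1 is a methylene end.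

Which atoms meet? C2 and C6 are separated in the ring by N7 and N8 on one side and by C11 and N3 on the other. C2, which lies between N8 and C11, takes C1. C6, which lies between N7 and N3, takes C4, the carbon with the dimethylamino group.

What becomes of the remaining bonds? C1-C4 drops to a single bond. In the ring, C2-N8, N7-C6, C11-C2 and C6-N3 each drop to a single bond, while N8-N7 and C11-N3 each rise to a double bond.

What is new in the product `CN(C)[C@H:4]1[CH2:1][C@@H:2]2[CH:11]=[N:3][C@H:6]1[N:7]=[N:8]2`? It is bicyclic: C2 and C6 are bridgeheads, each still with its hydrogen, joined by three bridges of two atoms: N7 and N8, C11 and N3, C1 and C4. C4 keeps its dimethylamino group.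

Counted from the separated molecules: electronic energies, gas phase, geometries from B3LYP-D3(BJ)/def2-SVP throughout. From B3LYP-D3(BJ)/def2-SVP to ωB97M-V/def2-TZVP this step's barrier goes from 12.4 kcal/mol to 19.1 kcal/mol: by +6.7 kcal/mol. That move has a median of +4.2 kcal/mol in its class (221 steps computed alike) and runs from +3.2 kcal/mol to +6.0 kcal/mol in eight of ten: this step lies over the upper end of that span. Add the class's median to a barrier at B3LYP-D3(BJ)/def2-SVP: in eight of ten or more of these steps the sum lay within 1.8 kcal/mol of the barrier at ωB97M-V/def2-TZVP; on a next step of the class allow for as much. Tried on this step: 16.6 kcal/mol expected, 19.1 kcal/mol found at ωB97M-V/def2-TZVP: off by 2.5 kcal/mol, outside the allowance.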